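`C[C:2]1=[CH:9][C@H:7]2[C:4](=O)[O:6][C@@H:5]1[CH:10]=[C:8]2C1CC1>>C[c:2]1[cH:9][cH:7][c:8](C2CC2)[cH:10][cH:5]1.O=[C:4]=[O:6]`

`C[C:2]1=[CH:9][C@H:7]2[C:4](=O)[O:6][C@@H:5]1[CH:10]=[C:8]2C(F)(F)F>>C[c:2]1[cH:9][cH:7][c:8](C(F)(F)F)[cH:10][cH:5]1.O=[C:4]=[O:6]`

As drawn, from left to right, either reaction is a retro-Diels-Alder loss of carbon dioxide from the bicyclic adduct of a 2-pyrone and an alkyne.

The cyclopropyl member carries a three-membered carbon ring on C8; the trifluoromethyl member carries, on the same atom, a carbon bearing three fluorine atoms; every other atom is common to the two structures. Each reactant is a bicyclic molecule with bridgeheads C7 and C5, joined by three bridges of two atoms each. One bridge is C9-C2, a double bond with a methyl group on C2. A second is C8-C10, a double bond with the varied group on C8. The third is the cyclic ester unit, with carbonyl carbon C4 bonded to C7 and ring oxygen O6 bonded to C5. Two bonds break, C7-C4 and C5-O6, and this releases the third bridge as carbon dioxide, in which O6-C4 rises to a double bond. The six carbons C2, C9, C7, C8, C10 and C5 remain as one ring, a benzene ring in the product. C8 is itself no end of a breaking bond; it stands next to bridgehead C7, whose bond to C4 breaks. On the benzene ring of the product, the methyl group and the varied group stand para to each other.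

The energies in both media rest on the geometries optimised in the gas phase; the zero of both barriers is the reactant at its lowest located minimum; the numbers compared are electronic energies at B3LYP-D3(BJ)/def2-SVP; two barriers that lie 1.0 kcal/mol or less apart count as too close to call. In the gas phase, the cyclopropyl member has a barrier of 13.3 kcal/mol and the trifluoromethyl member one of 16.1 kcal/mol: the two lie 2.8 kcal/mol apart, and the cyclopropyl member has the lower barrier. In a conductor-like polarizable continuum model of acetonitrile the barrier is 12.0 kcal/mol for the cyclopropyl member and 15.2 kcal/mol for the trifluoromethyl member; the gap is 3.2 kcal/mol, and the lower barrier is the cyclopropyl member's. From the gas phase to the conductor-like model of acetonitrile the cyclopropyl member's barrier moves by -1.3 kcal/mol and the trifluoromethyl member's by -0.9 kcal/mol; taken as the trifluoromethyl member's barrier less the cyclopropyl member's, the gap is +2.8 kcal/mol in the gas phase and +3.2 kcal/mol in the conductor-like model of acetonitrile, a move of 0.4 kcal/mol. Among 329 counted pairs that 247 reactions of the class form, 1.0 kcal/mol is the median size of a barrier's move and 0.4 kcal/mol that of a gap's; eight of ten gaps move by 0.7 kcal/mol or less; taken over the 129 pairs whose gap is called in the gas phase: the same order in the conductor-like model of acetonitrile in 109, the other order in none, too close to call in 20; this pair is among those counted. With a further pair of the class in view, take the gap in the gas phase as the estimate of the gap in the conductor-like model of acetonitrile, usually to within 0.7 kcal/mol; the barriers themselves move at least twice as far: 1.0 kcal/mol in the median against 0.4 kcal/mol; the 0.7 kcal/mol comes from the spread of the gaps' moves and says nothing of the error of the continuum model. This pair's gap moves by 0.4 kcal/mol, within the allowance of 0.7 kcal/mol; and the order stands: the lower barrier is the cyclopropyl member's in the gas phase and in the conductor-like model of acetonitrile.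

How often such an estimate holds was counted on some computed cases of the class; for further cases it may hold less often.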